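`O=[C:5]1[CH2:3][C:9](Cl)=[C:8](Cl)[CH2:2][O:1]1>>O=[C:5]=[O:1].Cl[C:9](=[CH2:3])[C:8](Cl)=[CH2:2]`

`COC(=O)c1ccc([C:9]2=[C:8](Cl)[CH2:2][O:1][C:5](=O)[CH2:3]2)cc1>>COC(=O)c1ccc([C:9]([C:8](Cl)=[CH2:2])=[CH2:3])cc1.O=[C:5]=[O:1]`

Each of the two reactions drawn here, read from left to right, is a retro-hetero-Diels-Alder loss of carbon dioxide from a 3,6-dihydro-2-pyranone to a diene.

The single change between the two structures is the group on C9: a chlorine atom in the chloro member, a 4-(methoxycarbonyl)phenyl group in the 4-(methoxycarbonyl)phenyl member. That group is a benzene ring bonded to C9 through one ring carbon, with a methyl ester at the para position. Everything else in the two reactants is the same. Each reactant is a six-membered cyclic ester. Around the ring run the ester oxygen O1, the methylene carbon C2, the chlorine-bearing C8, the substituted C9, the methylene carbon C3 and the carbonyl carbon C5, which closes the ring back to O1. A double bond joins C8 and C9. In each reaction two bonds break, C3-C5 and C2-O1, and none forms. C9-C8 drops to a single bond, while C3-C9, C8-C2 and O1-C5 each rise to a double bond. The varied group stands on C9, an atom in neither broken bond. C9 is bonded directly to C3, one end of the broken C3-C5 bond, and is two bonds from C5. One product is carbon dioxide, made up of C5, O1 and the carbonyl oxygen. The other is a four-carbon diene, with C3 and C2 as its methylene ends and C9 and C8 as its inner carbons, each still bearing its substituent.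

Both kinds of energy are computed on one set of geometries, optimised at B3LYP-D3(BJ)/def2-SVP, with the harmonic frequencies from there; which barrier is the lower is said only for gaps over 1.0 kcal/mol; the numbers compared are barriers at B3LYP-D3(BJ)/def2-SVP in the gas phase; both members' barriers are counted from the reactant at its lowest located minimum; to get the zero-point-corrected energy, the harmonic vibrations' zero-point energy is added to the electronic energy.

In electronic energy, the chloro member has a barrier of 42.2 kcal/mol and the 4-(methoxycarbonyl)phenyl member one of 39.7 kcal/mol; between the two lies a gap of 2.5 kcal/mol, the 4-(methoxycarbonyl)phenyl member being the lower.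

In the zero-point-corrected energy the barrier is 39.6 kcal/mol for the chloro member and 37.2 kcal/mol for the 4-(methoxycarbonyl)phenyl member: the 4-(methoxycarbonyl)phenyl member has the lower barrier, by 2.4 kcal/mol.

The barriers move by -2.6 kcal/mol for the chloro member and by -2.5 kcal/mol for the 4-(methoxycarbonyl)phenyl member between electronic energy and the zero-point-corrected energy; the gap, the 4-(methoxycarbonyl)phenyl member's barrier less the chloro member's, goes from -2.5 kcal/mol to -2.4 kcal/mol: a move of 0.1 kcal/mol.

Over 387 counted pairs, made of 306 reactions of this class, barriers move by 2.5 kcal/mol in the median, gaps by 0.1 kcal/mol, each taken without its sign; in eight of ten pairs the gap moves by 0.4 kcal/mol at most; where the gap is called in electronic energy, in 267 pairs, the order holds in the zero-point-corrected energy in 257, turns in none and is too close to call in 10; the count takes in this pair too.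

Should a further pair of this class come up, take the gap in electronic energy as the estimate of the gap in the zero-point-corrected energy, usually to within 0.4 kcal/mol; a barrier by itself moves by 2.5 kcal/mol in the median, at least twice as far as a gap (0.1 kcal/mol); these numbers are on the change of the kind of energy alone, not on how true the harmonic treatment is.

Here the gap moves by 0.1 kcal/mol, which is within the allowance of 0.4 kcal/mol; and the order stands: the lower barrier is the 4-(methoxycarbonyl)phenyl member's in electronic energy and in the zero-point-corrected energy.

How often such an estimate holds was counted on some computed cases of the class; for further cases it may hold less often.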